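Which bonds have to be made and broken in `c1coc(/[CH:2]=[CH:6]/COC/[CH:7]=[CH:5]/[CH:8]=[CH2:4])n1>>c1coc([C@@H:2]2[CH2:4][CH:8]=[CH:5][C@H:7]3COC[C@H:6]32)n1`? Two bonds form, C4-C2 and C7-C6. C4-C8, C5-C7 and C2-C6 each drop to a single bond, and C8-C5 rises to a double bond. Of the bonds drawn in the reactant, none is lost altogether. Reading the product, C2, C4, C8, C5, C7 and C6 make a six-membered ring, the ring of nitrogen and oxygen stands on C2, and the chain through the ether oxygen closes a five-membered ring between C7 and C6.

The step drawn here, read from left to right, is an intramolecular Diels-Alder reaction.

Before trusting any energy, a sceptic asks where the structures come from. The saddle point and the minima on both sides were optimised at B3LYP-D3(BJ)/def2-SVP, and at that saddle point the ring fusion is cis. Every other level named below is a single point on those structures.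

What stays open? How high is the barrier at each level, and how much energy does the step release? Unless something else is named, an energy here is an electronic energy at B3LYP-D3(BJ)/def2-SVP in the gas phase and a barrier is counted from the reactant at its lowest located minimum.

Start with the level of the structures themselves. The step has a barrier that comes to 21.7 kcal/mol in electronic energy above the reactant at its lowest located minimum at B3LYP-D3(BJ)/def2-SVP in the gas phase. The calculation pairs it with a reaction energy that comes to -32.3 kcal/mol in electronic energy between the reactant and the product, each at its lowest located minimum at B3LYP-D3(BJ)/def2-SVP in the gas phase.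

What does a different functional make of this saddle point? Take M06-2X/6-311+G(d,p) as the next single point, which yields a barrier that comes to 23.9 kcal/mol in electronic energy above the reactant at its lowest located minimum at M06-2X/6-311+G(d,p)//B3LYP-D3(BJ)/def2-SVP in the gas phase. The product side of that calculation comes with a reaction energy that comes to -36.8 kcal/mol in electronic energy between the reactant and the product, each at its lowest located minimum at M06-2X/6-311+G(d,p)//B3LYP-D3(BJ)/def2-SVP in the gas phase. How large is the shift? In electronic energy in the gas phase, the change from B3LYP-D3(BJ)/def2-SVP to M06-2X/6-311+G(d,p)//B3LYP-D3(BJ)/def2-SVP raises the barrier, counted from the reactant at its lowest located minimum, by 2.2 kcal/mol.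

Does the basis set matter, with the functional kept? The single point at M06-2X/def2-TZVP brings a barrier that comes to 25.5 kcal/mol in electronic energy above the reactant at its lowest located minimum at M06-2X/def2-TZVP//B3LYP-D3(BJ)/def2-SVP in the gas phase. Beside it stands a reaction energy that comes to -34.6 kcal/mol in electronic energy between the reactant and the product, each at its lowest located minimum at M06-2X/def2-TZVP//B3LYP-D3(BJ)/def2-SVP in the gas phase. And the shift here? In electronic energy in the gas phase, the change from B3LYP-D3(BJ)/def2-SVP to M06-2X/def2-TZVP//B3LYP-D3(BJ)/def2-SVP raises the barrier, counted from the reactant at its lowest located minimum, by 3.8 kcal/mol.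

One functional remains to be asked, and it uses the basis set of the optimisation. The calculation arrives at a barrier that comes to 25.0 kcal/mol in electronic energy above the reactant at its lowest located minimum at ωB97X-D/def2-SVP//B3LYP-D3(BJ)/def2-SVP in the gas phase. For the whole step it has a reaction energy that comes to -42.1 kcal/mol in electronic energy between the reactant and the product, each at its lowest located minimum at ωB97X-D/def2-SVP//B3LYP-D3(BJ)/def2-SVP in the gas phase. What is the last shift? In electronic energy in the gas phase, the change from B3LYP-D3(BJ)/def2-SVP to ωB97X-D/def2-SVP//B3LYP-D3(BJ)/def2-SVP raises the barrier, counted from the reactant at its lowest located minimum, by 3.3 kcal/mol.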